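The bonds at stake in `COC(=O)[C:6](C#N)=[N+:9]=[N-:1].N#CC[N:8]=[CH2:3]>>COC(=O)[C@@:6]1(C#N)[N:9]=[N:1][N:8](CC#N)[CH2:3]1` are C6-C3 and N1-N8, and both are new. The drawing shows no bond that breaks outright; the remaining changes are changes of order. C6-N9 drops to a single bond. C3-N8 drops to a single bond as well. In the drawn product, C6 carries the ester group and the cyano group and is joined to both N9 and C3, while N8 carries the cyanomethyl group. A ring of five atoms closes through C6, N9, N1, N8 and C3.

As drawn, from left to right, this step is a 1,3-dipolar cycloaddition of a diazo compound to an imine.

In the optimised saddle point the reacting atoms form a ring of five atoms, and the non-reacting carbonyl group on C6 is s-trans. How high does this saddle point stand above the two molecules that meet in it? And how many numbers can that one saddle point carry, once the kind of energy and the standard state are chosen differently?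

One convention has to come first: what follows is electronic energy at ωB97M-V/def2-TZVP on geometries from B3LYP-D3(BJ)/def2-SVP in the gas phase wherever nothing else is named, with each barrier counted from the separated molecules. On that footing the saddle point carries a barrier of 22.6 kcal/mol in electronic energy above the separated molecules at ωB97M-V/def2-TZVP//B3LYP-D3(BJ)/def2-SVP in the gas phase.

Vibrations enter next. Counting their zero-point energy, the step shows a barrier of 23.9 kcal/mol in electronic energy with zero-point energy above the separated molecules at ωB97M-V/def2-TZVP//B3LYP-D3(BJ)/def2-SVP in the gas phase. Enthalpy brings a barrier of 23.2 kcal/mol in enthalpy above the separated molecules at ωB97M-V/def2-TZVP//B3LYP-D3(BJ)/def2-SVP in the gas phase.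

Free energy is the next kind, with every vibration treated as harmonic. The calculation then arrives at a barrier of 37.3 kcal/mol in free energy (harmonic, 1 atm) above the separated molecules at ωB97M-V/def2-TZVP//B3LYP-D3(BJ)/def2-SVP in the gas phase. Going from electronic energy to free energy (harmonic, 1 atm) at B3LYP-D3(BJ)/def2-SVP in the gas phase raises the barrier, counted from the separated molecules, by 14.7 kcal/mol.

The treatment of low modes after Grimme gives each vibration an entropy lying between that of a harmonic oscillator and that of a free rotor, closer to the rotor the softer the vibration, while zero-point energy and enthalpy stay harmonic. With that treatment the step shows a barrier of 38.0 kcal/mol in free energy (low modes after Grimme, 1 atm) above the separated molecules at ωB97M-V/def2-TZVP//B3LYP-D3(BJ)/def2-SVP in the gas phase.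

Last comes the standard state. The harmonic treatment now stands at a barrier of 35.4 kcal/mol in free energy (harmonic, 1 M) above the separated molecules at ωB97M-V/def2-TZVP//B3LYP-D3(BJ)/def2-SVP in the gas phase. The treatment of low modes, taken to the same standard state, brings a barrier of 36.1 kcal/mol in free energy (low modes after Grimme, 1 M) above the separated molecules at ωB97M-V/def2-TZVP//B3LYP-D3(BJ)/def2-SVP in the gas phase.

Where does the path come to rest once the ring has closed? The step ends with a -6.2 kcal/mol reaction energy in electronic energy between the minima at the two ends of the path at B3LYP-D3(BJ)/def2-SVP in the gas phase. The two minima also show a -9.8 kcal/mol reaction energy in electronic energy between the minima at the two ends of the path at ωB97M-V/def2-TZVP//B3LYP-D3(BJ)/def2-SVP in the gas phase.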